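Start with the two molecules as drawn. The first is propene, `C=[CH:1]C`. Its reacting carbon C1 is the inner carbon of the double bond: it carries a methyl group, a terminal methylene partner and the single hydrogen H1. The second is `[H]/[N:3]=[C:6](\N)[CH3:8]`. Here the central carbon C6 holds three things: the imine nitrogen N3 with its own hydrogen, an amino group, and the methyl carbon C8, one of whose hydrogens is H8.

The products are `C=[C:1](C)[NH:3][C:6](N)=[CH2:8]` and `[H][H]`. Reading one side against the other tells what must happen. C1-H1 breaks and C8-H8 breaks, which frees two hydrogens, and H8-H1 forms to give dihydrogen. N3-C1 forms, so the nitrogen takes the place that H1 held on the alkene carbon. Inside the second molecule, C6-N3 drops to a single bond and C8-C6 rises to a double bond, so the methyl carbon ends as a terminal methylene. The double bond of propene stays where it was, as does the amino group on C6. At the saddle point the reacting atoms C1, H1, H8, C8, C6 and N3 form a ring of six atoms.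

The saddle point and the minima on both sides were optimised at B3LYP-D3(BJ)/def2-SVP; every other level is a single point on those structures. Two carbon-hydrogen bonds have to be given up in one step, and what comes out is an enamine-type product plus a molecule of hydrogen. How high is the barrier for that? And how does the number read when the level is changed? One convention before any energy: barriers are counted from the separated molecules; unless something else is named they are given in electronic energy, in the gas phase, at B3LYP-D3(BJ)/def2-SVP.

For the climb to the saddle point, keeping the structures of the saddle point and of the minima on both sides as B3LYP-D3(BJ)/def2-SVP gave them, the barrier in electronic energy above the separated molecules in the gas phase is 69.7 kcal/mol at B3LYP-D3(BJ)/def2-SVP, 76.0 kcal/mol at B3LYP/def2-SVP, 80.4 kcal/mol at M06-2X/def2-TZVP and 81.7 kcal/mol at ωB97M-V/def2-TZVP.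

Next, what is the energy balance between the two sides? At the geometry's own level the step has a reaction energy in electronic energy between the separate, relaxed molecules of the two sides at B3LYP-D3(BJ)/def2-SVP in the gas phase that comes to 18.8 kcal/mol. With the dispersion term left out, the result is a reaction energy in electronic energy between the separate, relaxed molecules of the two sides at B3LYP/def2-SVP//B3LYP-D3(BJ)/def2-SVP in the gas phase that comes to 22.7 kcal/mol. The third level in the series yields a reaction energy in electronic energy between the separate, relaxed molecules of the two sides at M06-2X/def2-TZVP//B3LYP-D3(BJ)/def2-SVP in the gas phase that comes to 20.4 kcal/mol. The fourth comes with a reaction energy in electronic energy between the separate, relaxed molecules of the two sides at ωB97M-V/def2-TZVP//B3LYP-D3(BJ)/def2-SVP in the gas phase that comes to 22.5 kcal/mol.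

What remains is each barrier's distance from that of the geometry's own level, in the same order. Set against B3LYP-D3(BJ)/def2-SVP, B3LYP/def2-SVP//B3LYP-D3(BJ)/def2-SVP raises the barrier, counted from the separated molecules, by 6.3 kcal/mol, both in electronic energy in the gas phase. Set against B3LYP-D3(BJ)/def2-SVP, M06-2X/def2-TZVP//B3LYP-D3(BJ)/def2-SVP raises the barrier, counted from the separated molecules, by 10.7 kcal/mol, both in electronic energy in the gas phase. Set against B3LYP-D3(BJ)/def2-SVP, ωB97M-V/def2-TZVP//B3LYP-D3(BJ)/def2-SVP raises the barrier, counted from the separated molecules, by 12.0 kcal/mol, both in electronic energy in the gas phase.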